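We begin at the methoxy group at one end of `COc1cccc2ccc(-c3c4cccc(OC)c4[c:1]([OH:8])[c:2](-[c:4]4[cH:3]cc5cccc(OC)c5[c:6]4O)[cH:5]3)c(O)c12`, molecule A, and walk through a naphthalene, across a single bond into the middle naphthalene, and along its ring to C2, where the moving bond leaves for the last naphthalene. In each the step is a turn around the bond that joins two aromatic rings, through the flat form. Every naphthalene here carries a methoxy group and a hydroxy group, and we now mark in chalk the ring atoms on both sides of the bond. Around C2-C4 of molecule A, C5 bears a hydrogen, C1 bears a hydroxy group, C3 bears a hydrogen and C6 bears a hydroxy group. A neural network potential named OrbMol v2 yielded structures and energies. In the flat form of molecule A C1 lines up with C3, and C5 with C6. Before the turn the twist of one ring against the other of molecule A is about 55°, at the transition state 0°, after the turn about 60°. Where C1 of molecule A passes C3, the nearest approach is O8···H3 at 1.91 Å.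

In `COc1c[c:9]([OH:18])[c:14](-[c:11]2[c:12](=O)c3ccccc3o[c:15]2[CH2:17]O)[cH:10]c1`, molecule B, we start at the methoxy group, walk round a benzene ring to C14 and cross to C11 of a chromone, whose fused benzene ring carries only hydrogens. Next to the axis of molecule B, C15 bears a methylene carbon, C12 bears a carbonyl oxygen, C9 bears a hydroxy group and C10 bears a hydrogen. At the transition state C15 of molecule B faces C10 and C12 faces C9. The twist about C11-C14 of molecule B moves from about 50° through 4° at the transition state to about 55°. C15-C17 of molecule B turns as well on the way, and the group joined through C9-O18 of molecule B turns as well. On the edge where C15 of molecule B faces C10, the closest contact at the transition state is H17···H10 at 1.85 Å.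

In `COc1ccc2c(c1)OC[C@@H](c1cc([CH2:21][c:22]3c4ccc(OC)cc4[o:27][c:26]3-[c:20]3[c:23](O)cc(O)c[cH:25]3)c(O)cc1O)C2`, molecule C, we start at the methoxy group of a chroman, leave its oxygen ring at the stereocentre for a dihydroxybenzene ring, pass through C21 into a benzofuran, and reach C26, which is bonded to C20 of a last benzene ring. Around C26-C20 of molecule C, C23 bears a hydroxy group, C25 bears a hydrogen, C22 bears a methylene carbon and O27 is bare. At the transition state C22 of molecule C faces C25 and O27 faces C23. The twist of one ring against the other of molecule C is about 40° before the turn, 10° at the transition state and about 45° after the turn. The group joined through C21-C22 of molecule C turns as well. Where C22 of molecule C passes C25, H21···H25 closes to 1.90 Å in the transition structure. The potential mimics ωB97M-V with def2-TZVPD.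

With all of this on the board, how do the barriers rank? Barriers count from the first minimum, in gas-phase electronic energy. We write down a barrier of 10.9 kcal/mol for molecule A first. Each barrier comes from one starting conformer only. The board then takes a barrier of 17.9 kcal/mol for molecule B and a climb of 4.0 kcal/mol to the saddle point for molecule C. From the lowest barrier to the highest the order is molecule C, molecule A, molecule B.

We turn next to the end points of each turn. End minus start of molecule A is 0.3 kcal/mol, too little to call one the lower. Counted from the start, the final form of molecule B is 3.2 kcal/mol higher. The second minimum of molecule C sits 1.0 kcal/mol above the first. Each molecule has one located saddle point here, and others may exist. We leave the whiteboard with the naphthalene, chromone and chroman frames drawn in full, from methoxy group to methoxy group. These molecules differ in more than the groups beside the axis.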